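`C[Si](C)(C)[C:9]1=[CH:6]C[CH:2]=[CH:1]1.FC[CH:8]=[O:7]`

A: If I replace the methyl group on the diene with a trimethylsilyl group, what changes in its reaction with the aldehyde?

B: Does a group on C9, an atom that forms neither new bond, reach the barrier at all? Start with the structures, and read them slowly. The trimethylsilyl member runs as `C[Si](C)(C)[C:9]1=[CH:6]C[CH:2]=[CH:1]1.FC[CH:8]=[O:7]>>C[Si](C)(C)[C:9]1=[CH:1][C@H:2]2C[C@@H:6]1[O:7][C@H:8]2CF`. The methyl member carries a methyl group on C9 in place of the silyl group: its diene is `CC1=CCC=C1`, and its aldehyde partner is again `O=CCF`. Nothing else differs.

Walk round the five-membered ring. C9 is double-bonded to C6 and singly bonded to C1, and C1 is double-bonded to C2, so the diene runs from C6 through C9 and C1 to C2. The aldehyde brings C8 and O7. Two bonds form, C2-C8 and C6-O7, and C8-O7 drops to a single bond. C1-C9 rises to a double bond, while C9-C6 and C2-C1 drop to single bonds. The reacting atoms form a ring of six atoms, endo in both members. C9 forms neither new bond, but it stands next to C6, which gains the bond to O7.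

That leaves some open questions. How high is the barrier for each member? What happens at C6-O7, the new bond at the atom next to the group, and then at C2-C8? Where does the step end?

Take the barrier first. For the energies, unless something else is named, an energy here is an electronic energy at ωB97M-V/def2-TZVP on geometries from B3LYP-D3(BJ)/def2-SVP in the gas phase and a barrier is counted from the separated molecules. In the calculation, going from the methyl member to the trimethylsilyl member lowers the barrier in electronic energy above the separated molecules at ωB97M-V/def2-TZVP//B3LYP-D3(BJ)/def2-SVP in the gas phase by 1.7 kcal/mol, from 16.8 kcal/mol to 15.1 kcal/mol.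

Now look at the two transition states. By bond order is meant the Wiberg bond order in the IAO basis, by charge the IAO charge, at B3LYP-D3(BJ)/def2-SVP. On the position of the saddle point along the path, the transition state is central in both members. C6 stands beside the group on C9. The bonds to ask about are C6-O7 and then C2-C8. In the optimised structures, the two members are about the same in the C2-C8 distance, the C6-O7 distance, the charge on C2, the charge on C8 and the charge on O7, all at the transition state.

And C6 itself, the atom beside the group? The charge on C6 at the transition state of the methyl member, -0.01 e, is more negative than that at the transition state of the trimethylsilyl member, 0.02 e.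

The step ends at the ring-closed products, `C[Si](C)(C)C1=C[C@H]2C[C@@H]1O[C@H]2CF` and `CC1=C[C@H]2C[C@@H]1O[C@H]2CF`. For these two, the reaction energy in electronic energy between the separate, relaxed molecules of the two sides at ωB97M-V/def2-TZVP//B3LYP-D3(BJ)/def2-SVP in the gas phase for the methyl member, -15.6 kcal/mol, is higher than that for the trimethylsilyl member, -16.8 kcal/mol.

How far does the effect on the barrier hang on the method? The barrier in electronic energy above the separated molecules at B3LYP-D3(BJ)/def2-SVP in the gas phase for the methyl member, 12.4 kcal/mol, is higher than that for the trimethylsilyl member, 10.5 kcal/mol.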